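On the board we have a ring of five atoms, `CC[C:1]1=[CH:2][N:5](C)[C:8](=[O:9])[C:4]1=O`: an ethyl group sits on C1, a hydrogen on C2, a methyl group on N5, and C8 and C4 each carry a carbonyl oxygen. C8 stands between N5 and C4, and C1 stands next to C4. Let us write the whole step out: `CC[C:1]1=[CH:2][N:5](C)[C:8](=[O:9])[C:4]1=O>>CC[C:1](/[CH:2]=[N:5]/C)=[C:4]=O.[C-:8]#[O+:9]`. As drawn, from left to right, this step is a loss of carbon monoxide from a pyrrole-2,3-dione to an imidoylketene. Reading the two sides against each other, we see two bonds break, N5-C8 and C8-C4, and C8 leaves the ring with its oxygen O9 as `[C-]#[O+]`. What remains is an open chain, `CC[C:1](=[C:4]=O)/[CH:2]=[N:5]/C`. In it N5-C2 rises to a double bond, C1-C2 drops to a single bond, and C4-C1 rises to a double bond.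

We want a number for this step, and a barrier is always a barrier at some level. The saddle point and the minima on both sides were optimised at B3LYP-D3(BJ)/def2-SVP, and each of the other levels on our board is a single point on those geometries. How high is the saddle point? And what does a change of level do to that height, with the structures held as they are? Unless something else is named, an energy here is an electronic energy at B3LYP-D3(BJ)/def2-SVP in the gas phase and a barrier is counted from the reactant at its lowest located minimum.

We take the shifts ahead of the barriers, and we go through the levels name by name: one functional with its two basis sets, then a further functional with its two, then the last name on the board. We open with the two levels that share their functional's name with the geometry's own level. From B3LYP-D3(BJ)/def2-SVP to B3LYP/6-31G(d)//B3LYP-D3(BJ)/def2-SVP the barrier, counted from the reactant at its lowest located minimum, falls by 2.8 kcal/mol (this shift includes the effect of dropping the dispersion correction); both barriers are in electronic energy in the gas phase. Its partner on the other basis set comes next: from B3LYP-D3(BJ)/def2-SVP to B3LYP/def2-SVP//B3LYP-D3(BJ)/def2-SVP the barrier, counted from the reactant at its lowest located minimum, moves by 0.1 kcal/mol: the two values count as about the same; both barriers are in electronic energy in the gas phase. Now we write up a further functional, and from B3LYP-D3(BJ)/def2-SVP to M06-2X/6-31G(d)//B3LYP-D3(BJ)/def2-SVP the barrier, counted from the reactant at its lowest located minimum, moves by 0.3 kcal/mol: the two values count as about the same; both barriers are in electronic energy in the gas phase. With its other basis set, from B3LYP-D3(BJ)/def2-SVP to M06-2X/def2-TZVP//B3LYP-D3(BJ)/def2-SVP the barrier, counted from the reactant at its lowest located minimum, falls by 1.6 kcal/mol; both barriers are in electronic energy in the gas phase. The last level on the board remains, and from B3LYP-D3(BJ)/def2-SVP to ωB97X-D/def2-SVP//B3LYP-D3(BJ)/def2-SVP the barrier, counted from the reactant at its lowest located minimum, rises by 6.8 kcal/mol; both barriers are in electronic energy in the gas phase.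

Now the heights themselves, in the same order of levels, with the geometry's own level at the head. The barrier in electronic energy above the reactant at its lowest located minimum in the gas phase, always with the saddle point and the minima on both sides as optimised at B3LYP-D3(BJ)/def2-SVP, comes to 46.1 kcal/mol at B3LYP-D3(BJ)/def2-SVP, 43.3 kcal/mol at B3LYP/6-31G(d), 46.0 kcal/mol at B3LYP/def2-SVP, 46.4 kcal/mol at M06-2X/6-31G(d), 44.5 kcal/mol at M06-2X/def2-TZVP and 52.9 kcal/mol at ωB97X-D/def2-SVP.

That leaves the two ends of the path: the reactant against the separate products. The calculation assigns the step a 38.8 kcal/mol reaction energy in electronic energy between the separate, relaxed molecules of the two sides at B3LYP-D3(BJ)/def2-SVP in the gas phase, along with a 32.7 kcal/mol reaction energy in electronic energy between the separate, relaxed molecules of the two sides at B3LYP/6-31G(d)//B3LYP-D3(BJ)/def2-SVP in the gas phase and a 35.0 kcal/mol reaction energy in electronic energy between the separate, relaxed molecules of the two sides at B3LYP/def2-SVP//B3LYP-D3(BJ)/def2-SVP in the gas phase. The other three levels assign it a 34.1 kcal/mol reaction energy in electronic energy between the separate, relaxed molecules of the two sides at M06-2X/6-31G(d)//B3LYP-D3(BJ)/def2-SVP in the gas phase, a 28.4 kcal/mol reaction energy in electronic energy between the separate, relaxed molecules of the two sides at M06-2X/def2-TZVP//B3LYP-D3(BJ)/def2-SVP in the gas phase and a 41.7 kcal/mol reaction energy in electronic energy between the separate, relaxed molecules of the two sides at ωB97X-D/def2-SVP//B3LYP-D3(BJ)/def2-SVP in the gas phase.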